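Start with what hangs on the reacting atoms, as drawn: `C[S@+:5]([CH2:6][CH:8]=[CH2:7])[CH-:4]Cc1ccccc1>>C[S:5][C@@H:4](Cc1ccccc1)[CH2:7][CH:8]=[CH2:6]`. As drawn, from left to right, this step is a [2,3]-sigmatropic rearrangement of an allylic sulfonium or ammonium ylide. The reactant has a sulfur, S5, with a formal positive charge, and it carries three carbon groups: a methyl group, the allylic methylene C6, and C4. C4 holds the formal negative charge and bears one hydrogen and a benzyl group. Next to C6 stands C8, a vinylic carbon with one hydrogen, double-bonded to the terminal methylene C7. The two charges sit on neighbouring atoms, and the molecule is neutral overall. S5 is drawn as a stereocentre. Now the changes. C7-C4 forms, joining the terminal methylene to the carbon with the negative charge. C6-S5 breaks. C8-C6 rises to a double bond and C7-C8 drops to a single bond. At the saddle point the reacting atoms S5, C4, C7, C8 and C6 form a ring of five atoms. The product is an uncharged thioether: S5 bears the methyl group and C4, C4 is now the stereocentre and bears C7, and C6 is the new terminal methylene. One level throughout, B3LYP-D3(BJ)/def2-SVP, gas phase, geometries and harmonic frequencies included; in this class one molecule passes through the saddle point; each barrier is taken from the reactant at its lowest located minimum. The energy that vibrations keep at absolute zero, the zero-point energy, differs between starting point and saddle point: that difference is added to the electronic barrier. This step's barrier: 3.7 kcal/mol in electronic energy, 3.2 kcal/mol with zero-point energy; the correction is -0.5 kcal/mol. The corrections of 67 counted steps of the class have a median of -0.9 kcal/mol; four fifths lie from -1.5 kcal/mol to -0.6 kcal/mol; the step told here lies over that range. The class's lesson for a further step: electronic barrier less 0.9 kcal/mol for the barrier with zero-point energy; a margin of 0.6 kcal/mol covered at least four in five counted steps. What the median correction gives here, 2.8 kcal/mol, misses the computed 3.2 kcal/mol by 0.4 kcal/mol: inside the margin; the margin is the longer of that range's two sides from the median, so a step beyond the end nearer the median can still lie inside it.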